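`N#CC[CH2:6][C:3]Cl`

Chlorine sits on C3 and a cyanomethyl group sits on the neighbouring C6 in the reaction as drawn: `N#CC[CH2:6][C:3]Cl>>N#CC/[CH:6]=[CH:3]\Cl`. The step drawn here, read from left to right, is a 1,2-shift of hydrogen in a singlet carbene. The left side, `N#CC[CH2:6][C:3]Cl`, is a chlorocarbene: C3 is the carbene carbon, bonded to chlorine and to C6 alone. C6 is a methylene carbon carrying H6, a second hydrogen, C3 and the cyanomethyl group. The right side, `N#CC/[CH:6]=[CH:3]\Cl`, is an open-chain alkenyl chloride with a nitrile at the other end of the chain. H6-C3 is the new bond on the product side, and H6-C6 is gone: H6 passes from C6 to C3. C6-C3 rises to a double bond as drawn. C3 now bears chlorine and the former H6, and C6 bears one hydrogen and the cyanomethyl group. Chlorine and the cyanomethyl group stand cis across that double bond as drawn. All energies are electronic energies in the gas phase; only the level of the energy changes: the geometries are those of B3LYP-D3(BJ)/def2-SVP; by reaction energy is meant the difference between the reactant and the product, each at its lowest located minimum. For this step the calculation gives a reaction energy of -60.9 kcal/mol at B3LYP-D3(BJ)/def2-SVP and of -58.1 kcal/mol at ωB97M-V/def2-TZVP: a shift of +2.8 kcal/mol. Among the 117 steps counted for this class, the shift has a median of +3.7 kcal/mol, eight of ten from +2.6 kcal/mol to +5.4 kcal/mol; among those counted, this step lies inside that span. For a further step of this class, the reaction energy at ωB97M-V/def2-TZVP is estimated as the one at B3LYP-D3(BJ)/def2-SVP plus 3.7 kcal/mol, with a margin of 1.7 kcal/mol, that span's farthest reach from its median; what the margin covers is the shift's spread among the counted steps, not the error of either level. On this step: -60.9 kcal/mol plus 3.7 kcal/mol gives -57.2 kcal/mol; the value computed at ωB97M-V/def2-TZVP is -58.1 kcal/mol, 0.9 kcal/mol away, inside the margin.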